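`FC(F)(F)[C:4](=[O:2])[O:6][CH2:3][CH:8]1CCCC1`

H8-O2 is the bond to be made, and H8-C8 and C3-O6 are the bonds to be broken, in the reaction `FC(F)(F)[C:4](=[O:2])[O:6][CH2:3][CH:8]1CCCC1>>FC(F)(F)[C:4]([OH:2])=[O:6].C1CC[C:8](=[CH2:3])C1`. The step drawn here, read from left to right, is an ester pyrolysis (syn elimination of an acid from a carboxylic or carbonic ester). The reactant, `[O:2]=[C:4]([O:6][CH2:3][CH:8]1CCCC1)C(F)(F)F`, is the ester of trifluoroacetic acid with cyclopentylmethanol. Its acid part carries a trifluoromethyl group on the carbonyl carbon C4, which holds O2 by a double bond and O6 by a single bond. O6 links C4 to the methylene carbon C3. C3 stands on C8, a member of a saturated five-membered carbon ring. Besides C3 and its two ring neighbours, C8 bears one hydrogen, H8, and the other four ring carbons are methylene groups. The hydrogen H8 passes from C8 to the carbonyl oxygen O2, so H8-C8 breaks and H8-O2 forms. C3-O6 breaks as well, and this parts the alkyl fragment from the acid part. C8-C3 rises to a double bond. At the other end of the reacting atoms, O6-C4 rises to a double bond and C4-O2 drops to a single bond, so the two oxygens on C4 exchange their roles. At the saddle point the reacting atoms H8, O2, C4, O6, C3 and C8 form a ring of six atoms. No bond of the trifluoromethyl group or of the carbon ring changes. New in the products are the hydroxyl group at O2 in the acid `O=C(O)C(F)(F)F` and the methylene group doubly bonded to the ring in the alkene `C=C1CCCC1`. Electronic energies in the gas phase, barriers from the reactant at its lowest located minimum; both levels on geometries from B3LYP-D3(BJ)/def2-SVP. This step's barrier is 46.2 kcal/mol at B3LYP-D3(BJ)/def2-SVP and 50.0 kcal/mol at ωB97M-V/def2-TZVP: it moves by +3.8 kcal/mol. For that change the class's median is +4.6 kcal/mol over 95 steps computed alike; eight of ten lie between +3.4 kcal/mol and +6.2 kcal/mol; this step lies inside that span. The barrier at B3LYP-D3(BJ)/def2-SVP with the class's median added came within 1.6 kcal/mol of the barrier at ωB97M-V/def2-TZVP in eight of ten or more of these steps: allow for as much on a next step of the class. This step's own sum, 50.8 kcal/mol, misses its barrier at ωB97M-V/def2-TZVP by 0.8 kcal/mol: within the allowance; without the median added the miss is 3.8 kcal/mol; this step is itself among the 95 steps counted.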